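In the ketene `O=[C:9]=[C:8](F)F`, two fluorine atoms sit on C8, and C9 carries the oxygen atom through a double bond. In the alkyne `COc1ccccc1C[C:5]#[CH:2]`, C2 is the terminal carbon and carries one hydrogen atom, and C5 carries a methylene group that links it to a benzene ring; that ring bears a methoxy group at the position next to the link. The product side of the drawing is one molecule, `COc1ccccc1C[C:5]1=[CH:2][C:8](F)(F)[C:9]1=O`. As drawn, from left to right, this step is a [2+2] cycloaddition of a ketene with an alkyne to a cyclobutenone.

Two bonds are new on the product side. C8-C2 forms, joining the carbon with the two fluorine atoms to the terminal carbon of the alkyne. C9-C5 forms, joining the carbon with the oxygen atom to the alkyne carbon with the methylene group. The C8-C9 double bond of the ketene drops to a single bond. The C5-C2 triple bond of the alkyne appears as a double bond in the product. No pair of atoms bonded in a reactant loses its link altogether, and every atom of the two reactants stands in the product. The new ring consists of four carbon atoms, in the sequence C5, C2, C8, C9. Within it, C9 is a ketone carbon, C8 bears both fluorine atoms and no hydrogen atom, C2 keeps its hydrogen atom, and C5 bears the methylene group with the methoxy-substituted benzene ring.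

A reaction energy is the difference between the separate, relaxed molecules of the two sides; one set of geometries, optimised at B3LYP-D3(BJ)/def2-SVP, serves both levels; all energies are electronic energies in the gas phase. At M06-2X/def2-TZVP this step's reaction energy is -72.5 kcal/mol; at ωB97M-V/def2-TZVP it is -76.3 kcal/mol; that is a shift of -3.8 kcal/mol. For this class (108 counted steps), the same change of level shifts the reaction energy by -3.8 kcal/mol in the median, by -4.7 kcal/mol to -2.8 kcal/mol in eight of ten; this step is among those counted and lies inside that span. For a further step in this class, take 3.8 kcal/mol off its reaction energy at M06-2X/def2-TZVP to estimate the one at ωB97M-V/def2-TZVP, give or take 1.0 kcal/mol, that span's farthest reach from its median; the margin tells how well the one level can stand in for the other in this class, not how accurate either is. Worked on this step, -72.5 kcal/mol less 3.8 kcal/mol makes -76.3 kcal/mol: the value at ωB97M-V/def2-TZVP, to the tenth; taken over unchanged, the value at M06-2X/def2-TZVP would lie 3.8 kcal/mol from the one at ωB97M-V/def2-TZVP.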